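The ring of `C[c:1]1[n:3][n:7][cH:9][n:11][n:6]1` has two carbons, C1 and C9, with a pair of nitrogens between them on each side: N3 and N7 on one side, N6 and N11 on the other. C1 carries a methyl group and C9 carries a hydrogen. In the alkene `[CH2:10]=[CH:8][Se]C`, C8 carries a hydrogen and the methylselanyl group, and C10 is a plain methylene end. So each molecule brings one carbon with a substituent and one carbon with hydrogen alone.

The reaction as drawn is `C[c:1]1[n:3][n:7][cH:9][n:11][n:6]1.C[Se][CH:8]=[CH2:10]>>C[Se][C@H:8]1[C@@:1]2(C)[N:3]=[N:7][C@H:9]([N:11]=[N:6]2)[CH2:10]1`. Reading across, the alkene adds over the ring at its two carbons. C8 ends up on C1 and C10 ends up on C9, so the carbon bearing selenium becomes the neighbour of the carbon bearing the methyl group. Two carbon-carbon bonds form in this one step, C1-C8 and C9-C10, and C8-C10 drops to a single bond. In the old ring, C1-N3, C1-N6, N7-C9 and N11-C9 drop to single bonds, while N3-N7 and N6-N11 rise to double bonds. Nothing leaves: the product keeps all four nitrogens, now as two nitrogen-nitrogen double bonds. It is a bicycle with C1 and C9 as bridgeheads and three two-atom bridges: N3 and N7, N6 and N11, C8 and C10. C1 holds the methyl group, C8 holds the methylselanyl group, C10 is a ring methylene, and C9 keeps its hydrogen. Anyone planning to make this compound has one saddle point to pass on the way. How high is it?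

No structure was relaxed in a solvent: each number there rests on single points at the gas-phase geometries and is set against the gas phase; energies are electronic, at B3LYP-D3(BJ)/def2-SVP, the barrier counted from the complex of the two partners; 0.5 kcal/mol or less counts as about the same. The calculation gives this step a barrier of 17.7 kcal/mol in the gas phase. The conductor-like model lowers the barrier by 2.3 kcal/mol in acetonitrile and lowers it by 1.2 kcal/mol in toluene. SMD lowers the barrier by 1.7 kcal/mol in acetonitrile and raises it by 0.1 kcal/mol in toluene: the second counts as about the same as in the gas phase. For toluene SMD leaves the barrier 1.3 kcal/mol above the conductor-like model's, the larger of the two gaps between the models. Charges are IAO charges. The labelled atoms are the ring atoms of the tetrazine, C1, N3, N7, C9, N11 and N6, and the alkene carbons C8 and C10; at them C1-C8 and C9-C10 form, C8-C10 drops to a single bond, C1-N3, C1-N6, N7-C9 and N11-C9 drop to single bonds, and N3-N7 and N6-N11 rise to double bonds. At the transition state the labelled atoms bear about as much charge, signs aside, as at the reactant end of the path. Of every 100 steps computed alike whose labelled atoms bear about as much charge, signs aside, at the transition state, acetonitrile in the conductor-like model lowers the barrier in 51, leaves it about the same in 33 and raises it in 16: this step is one of the 51 with the lower barrier; in SMD acetonitrile lowers this step's barrier.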